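`Cl[B:5](Cl)[CH2:1]/[CH:3]=[CH:7]/c1ccco1>>Cl[B:5](Cl)[C@@H:7](c1ccco1)[CH:3]=[CH2:1]`

`N#CC/[CH:7]=[CH:3]/[CH2:1][B:5](Cl)Cl>>N#CC[C@H:7]([CH:3]=[CH2:1])[B:5](Cl)Cl`

One class holds both reactions shown: taken from left to right as drawn, either one is a 1,3-borotropic shift of an allylboron compound.

The single change between the two reactions is the group on C7: a furan ring, joined through the ring carbon next to its oxygen, in the 2-furyl member, and a cyanomethyl group in the cyanomethyl member. The left-hand side of each reaction is an allylboron compound with a chain of three carbons. There, C1 is a methylene carbon bonded to B5, the boron atom of a dichloroboryl group; C3 is joined to C1 by a single bond and to C7 by a double bond. The right-hand side has B5 on C7, and C1 is now the methylene end of a vinyl group attached to C7 through C3. B5-C7 is the new bond, and B5-C1 is lost. C3-C7 drops to a single bond, and C1-C3 rises to a double bond. On the right-hand side, C7 is a stereocentre. On both sides of both members, the varied group stands directly on C7, an atom whose bonds change. In the cyanomethyl member, its methylene carbon separates the cyano group from C7.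

Structures are not part of the comparison: reactants and products are those optimised at B3LYP-D3(BJ)/def2-SVP for both levels; a reaction energy is, for both members, the difference between the reactant and the product, each at its lowest located minimum, left-hand side subtracted from right-hand side; lower means further towards the negative; at 1.0 kcal/mol or less apart, two reaction energies are too close to call; the reaction energies compared are electronic ones, for the gas phase.

At M06-2X/def2-TZVP the 2-furyl member shows a reaction energy of 7.8 kcal/mol, the cyanomethyl member one of 2.2 kcal/mol: a difference of 5.6 kcal/mol, and the cyanomethyl member lies lower.

For the reaction energy at ωB97M-V/def2-TZVP the calculation returns 6.5 kcal/mol for the 2-furyl member and 2.2 kcal/mol for the cyanomethyl member, so that the cyanomethyl member lies 4.3 kcal/mol lower.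

Subtracting the 2-furyl member's reaction energy from the cyanomethyl member's gives the energy of a formal exchange: the cyanomethyl member's reaction forwards, the 2-furyl member's backwards.

The shifts from M06-2X/def2-TZVP to ωB97M-V/def2-TZVP are -1.3 kcal/mol (the 2-furyl member) and 0.0 kcal/mol (the cyanomethyl member): the difference goes from -5.6 kcal/mol to -4.3 kcal/mol, a change of 1.3 kcal/mol.

Within the class (130 counted pairs from 95 reactions), the median sizes are 0.4 kcal/mol for the shift of a reaction energy and 0.6 kcal/mol for the change of a difference; in eight pairs out of ten the change stays at 1.0 kcal/mol or less; 99 pairs can be ranked at M06-2X/def2-TZVP, and at ωB97M-V/def2-TZVP the ranking is unchanged in 95, reversed in none and lost, as too close, in 4; the pairs counted for the class include this pair.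

Given a further pair from this class, take the difference at ωB97M-V/def2-TZVP to be its value at M06-2X/def2-TZVP: within 1.0 kcal/mol of that value eight times out of ten; the lower member stays the lower in 95 of 99 pairs that can be ranked; single reaction energies are shifted no more than differences in this class: 0.4 kcal/mol against 0.6 kcal/mol in the median; whether either level is right in itself, these counts do not say.

This pair's own difference changes by 1.3 kcal/mol between the two settings, outside the rule's 1.0 kcal/mol; at M06-2X/def2-TZVP as at ωB97M-V/def2-TZVP, the lower reaction energy belongs to the cyanomethyl member.

How often such an estimate holds was counted on some computed cases of the class; for further cases it may hold less often.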